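Let us begin with what stays the same. Both reactions run the same step, and we write it out for the trifluoromethyl case: `CS[C:5](=[S:8])[O:6][C:3](C)(C)[CH2:4]C(F)(F)F>>CS[C:5]([SH:8])=[O:6].C[C:3](C)=[CH:4]C(F)(F)F`. On the left we have a tertiary carbon, C3, carrying two methyl groups and the oxygen O6. O6 leads on to C5, and C5 holds a methylthio group and the doubly bonded sulfur S8. Next to C3 stands C4, with H4 among its hydrogens. Reading across the arrow, H4-S8 forms, H4-C4 breaks and C3-O6 breaks. C5-S8 drops to a single bond, O6-C5 rises to a double bond and C4-C3 rises to a double bond. The reacting atoms form a ring of six atoms at the transition state. In both reactions, `CSC(=O)S` leaves as one of the products.

Now the one difference. Our two starting molecules are `CS[C:5](=[S:8])[O:6][C:3](C)(C)[CH2:4]C(F)(F)F` and `COC[CH2:4][C:3](C)(C)[O:6][C:5](=[S:8])SC`, with a trifluoromethyl group on C4 in the first and a methoxymethyl group on C4 in the second. The alkenes carry that group away with them: `CC(C)=CC(F)(F)F` and `COCC=C(C)C`. The change therefore sits directly on an atom where a bond breaks.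

That leaves us some questions on the board. How high is each barrier? Does a change at C4 reach only the bond at that carbon, or also the carbon-oxygen bond next door and the new bond at sulfur? And where does each step end?

We need one convention for the energies: unless the sentence names something else, read every energy as electronic energy at ωB97M-V/def2-TZVP on geometries from B3LYP-D3(BJ)/def2-SVP in the gas phase and every barrier as measured from the reactant at its lowest located minimum. With that agreed, going from the trifluoromethyl member to the methoxymethyl member lowers the barrier in electronic energy above the reactant at its lowest located minimum at ωB97M-V/def2-TZVP//B3LYP-D3(BJ)/def2-SVP in the gas phase by 3.5 kcal/mol, from 36.1 kcal/mol to 32.6 kcal/mol.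

Let us go through the two transition states bond by bond. Bond orders are Wiberg bond orders in the IAO basis, at B3LYP-D3(BJ)/def2-SVP. The group stands on C4, and the bond to ask about is H4-C4. The share of its change in bond order that H4-C4 has made at the transition state of the methoxymethyl member, 31%, is smaller than that at the transition state of the trifluoromethyl member, 40%. The same hydrogen is moving to sulfur. How far has the new bond come? The share of its change in bond order that H4-S8 has made at the transition state of the methoxymethyl member, 26%, is smaller than that at the transition state of the trifluoromethyl member, 36%. Now we step one atom along from C4 to the carbon-oxygen bond. The share of its change in bond order that C3-O6 has made at the transition state of the trifluoromethyl member, 77%, and that at the transition state of the methoxymethyl member, 75%, are about the same.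

How do the bonds stand within each member? At the transition state of the trifluoromethyl member, C3-O6 is further along than H4-C4, and at the transition state of the trifluoromethyl member, C3-O6 is further along than H4-S8. For the remaining pair, H4-C4 and H4-S8 are about equally far along at the transition state of the trifluoromethyl member. Turning to the other member, at the transition state of the methoxymethyl member, C3-O6 is further along than H4-C4, and at the transition state of the methoxymethyl member, H4-S8 is less advanced than C3-O6.

What about the three bonds as a set? The mean share of their change in bond order that the three forming and breaking bonds have made at the transition state of the methoxymethyl member, 44%, is smaller than that at the transition state of the trifluoromethyl member, 51%. How evenly do they change? The synchronicity at the transition state of the trifluoromethyl member, 0.75, is larger than that at the transition state of the methoxymethyl member, 0.65. And where on the path does the saddle point stand? The transition state is central in both members.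

Where does each step end? The reaction energy in electronic energy between the separate, relaxed molecules of the two sides at ωB97M-V/def2-TZVP//B3LYP-D3(BJ)/def2-SVP in the gas phase for the trifluoromethyl member, 12.0 kcal/mol, and that for the methoxymethyl member, 11.1 kcal/mol, are about the same.

One last line for the board: what do the barriers look like at the level that gave us the geometries? The barrier in electronic energy above the reactant at its lowest located minimum at B3LYP-D3(BJ)/def2-SVP in the gas phase for the methoxymethyl member, 27.3 kcal/mol, is lower than that for the trifluoromethyl member, 30.1 kcal/mol.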